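The bonds to be made and broken can be read from the drawn reaction, `O=C[C:3]([CH:8]=[CH2:9])=[CH2:1].c1ccc([CH:7]=[S:6])cc1>>O=C[C:3]1=[CH:8][CH2:9][S:6][C@H:7](c2ccccc2)[CH2:1]1`. The step drawn here, read from left to right, is a hetero-Diels-Alder reaction of a diene with a thiocarbonyl compound. Two bonds form, and neither of them exists on the left-hand side: C1-C7 joins a methylene end of the diene to the thiocarbonyl carbon, and C9-S6 joins the other methylene end to sulfur. No atom leaves either molecule. The left-hand side holds two molecules. The diene `[CH2:9]=[CH:8][C:3](=[CH2:1])C=O` is a chain of four carbons, C1, C3, C8 and C9, and it carries a formyl group on the inner carbon C3. The thiocarbonyl partner `[S:6]=[CH:7]c1ccccc1` is thiobenzaldehyde, in which C7 bears a phenyl group and a hydrogen. The right-hand side holds one molecule, `O=C[C:3]1=[CH:8][CH2:9][S:6][C@H:7](c2ccccc2)[CH2:1]1`, with a six-membered ring of five carbons and one sulfur. C7-S6 drops to a single bond. C1-C3 drops to a single bond, and so does C8-C9. C3-C8 rises to a double bond, and the formyl group now stands on this ring double bond. C1 and C9 are methylene carbons with no substituent, and C8 bears a hydrogen. C7 is a stereocentre in the product, drawn with one defined configuration.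

A single level serves throughout, B3LYP-D3(BJ)/def2-SVP in the gas phase, for geometries and harmonic frequencies too; both reaction energies are differences between the separate, relaxed molecules of the two sides, product side less reactant side; the class is one in which two molecules become one; each species counts as an ideal gas at 1 atm, 298.15 K; what is called the entropy term is minus the temperature times the change of entropy: plus where entropy is lost, minus where it is gained. In electronic energy the reaction energy is -39.7 kcal/mol, in free energy -22.7 kcal/mol: this step's correction comes to +17.0 kcal/mol. +14.1 kcal/mol is the entropy term by itself: two freely moving molecules have become one, which trades translation and rotation for vibration; the remaining +2.9 kcal/mol of the correction comes from zero-point energy and thermal enthalpy. For the 30,148 computed steps of whatever class in which two molecules become one, the largest with 28 non-hydrogen atoms, the corrections have their median at +18.1 kcal/mol; +16.0 kcal/mol to +19.8 kcal/mol holds four in five; where no class is known, the rule by the count of molecules serves: add 18.1 kcal/mol to the electronic reaction energy and keep a margin of 2.1 kcal/mol. The margin is too narrow for some kinds of joining, though, whose correction is only about 15 kcal/mol. Among 160 counted steps of this class the median correction is +17.9 kcal/mol; +16.9 kcal/mol to +18.9 kcal/mol holds four in five; this step lies inside that range. To estimate the reaction energy in free energy of a further step of this class, add 17.9 kcal/mol to its electronic reaction energy and allow a margin of 1.0 kcal/mol, that range's farthest reach from its median, which covers at least four in five of the counted steps; such a margin covers the correction alone and says nothing of how accurate either reaction energy is. This step by the count of molecules: -21.6 kcal/mol, against -22.7 kcal/mol from the calculation, a gap of 1.1 kcal/mol, inside the count's margin of 2.1 kcal/mol. By the class's median, -39.7 kcal/mol plus 17.9 kcal/mol, the estimate for this step is -21.8 kcal/mol: a gap of 0.9 kcal/mol to the computed -22.7 kcal/mol, inside the class's margin of 1.0 kcal/mol; of the two the class's rule lands nearer.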